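`F[C:8]1=[C:6](C2CCC2)[O:1][C:5](=[O:4])[C:9]1=[O:3]`

We begin with what has to go: O1-C5 and C5-C9 both break, and no new bond forms. The step as drawn is `F[C:8]1=[C:6](C2CCC2)[O:1][C:5](=[O:4])[C:9]1=[O:3]>>[O+:4]#[C-:5].F[C:8]([C:6](C1CCC1)=[O:1])=[C:9]=[O:3]`. The step drawn here, read from left to right, is a loss of carbon monoxide from a furan-2,3-dione to an alpha-oxoketene.

Let us read the left side slowly. The ring as drawn has five atoms. Going round it we meet O1, C5, C9, C8 and C6. C5 carries O4 and C9 carries O3, each as a carbonyl group. C8 bears the fluorine and C6 bears the cyclobutyl group. C5 is bonded to O1 and to C9 in the ring, so breaking both of these bonds sets C5 free with O4 as carbon monoxide. What remains is an open chain running from O1 through C6, C8 and C9 to O3. On that chain O1-C6 rises to a double bond, C8-C6 drops to a single bond and C9-C8 rises to a double bond. On the departing fragment C5-O4 rises to a triple bond.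

Now for numbers, so we fix our terms. What follows is electronic energy at B3LYP-D3(BJ)/def2-SVP in the gas phase, with each barrier counted from the minimum at the reactant end of the path, wherever nothing else is named. Also, the bond orders are of Wiberg's kind, in the IAO basis.

We put our eye on C5 and its two ring neighbours, O1 and C9: once 3% of the stretch of the path in which the bonds change lies behind, the electronic energy at B3LYP-D3(BJ)/def2-SVP in the gas phase has come to 8.1 kcal/mol above the minimum at the reactant end of the path; O1-C5 measures 1.49 Å (bond order 0.86), C5-C9 measures 1.62 Å (0.83). Do O1-C5 and C5-C9 give way together, or one after the other? Along the path O1-C5 changes before C5-C9. In figures from the calculation, O1-C5 has made half of its change by 23% of the stretch of the path in which the bonds change, and C5-C9 has made half of its change by 44% of that stretch. Along the path the bonds change in one stage.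

Where does the transition state lie on this stretch? The transition state comes at 58% of the stretch of the path in which the bonds change. How high does it stand? The climb to it comes out as a barrier that comes to 31.9 kcal/mol in electronic energy above the minimum at the reactant end of the path at B3LYP-D3(BJ)/def2-SVP in the gas phase. Beside that value we set a barrier that comes to 31.2 kcal/mol in electronic energy above the minimum at the reactant end of the path at ωB97M-V/def2-TZVP//B3LYP-D3(BJ)/def2-SVP in the gas phase.

And how far have O1-C5 and C5-C9 come by then? Early or late is judged here by the bond orders: on average the two breaking bonds have come 76% of their way at the transition state (early under 40%, late over 60%), which makes it late; the place on the way, in per cent of the stretch, is a second measure. Which of the two has moved on further there? At the transition state, C5-C9 is less advanced than O1-C5. At the transition state we look at C5 and its neighbours O1 and C9 again: once 58% of the stretch of the path in which the bonds change lies behind, the electronic energy at B3LYP-D3(BJ)/def2-SVP in the gas phase has come to 31.9 kcal/mol above the minimum at the reactant end of the path; O1-C5 measures 2.21 Å (bond order 0.17), C5-C9 measures 2.19 Å (0.28).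

At 58% of that stretch the path is not yet at its end: the energy there lies 6.1 kcal/mol above the minimum at the product end of the path. The step as a whole has a reaction energy that comes to 25.8 kcal/mol in electronic energy between the minima at the two ends of the path at B3LYP-D3(BJ)/def2-SVP in the gas phase.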